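How high is the barrier for this step, and what exactly is it counted from?

Start with what is drawn: `CC[C:2](=[O:7])/[CH:6]=[C:3](/C)[O:9][C:4](=O)c1ccco1>>CC/[C:2]([O:7][C:4](=O)c1ccco1)=[CH:6]/[C:3](C)=[O:9]`. On the left, C2 bears the ethyl group and is double-bonded to O7. C3 bears the methyl group and O9, and O9 carries C4, the carbonyl carbon attached to the furan ring. C6, with its single hydrogen, stands between C2 and C3. Reading across to the right, O7-C4 forms and O9-C4 breaks. C2-C6 rises to a double bond, C3-O9 rises to a double bond, O7-C2 drops to a single bond and C6-C3 drops to a single bond.

The step drawn here, read from left to right, is a 1,5-shift of an acyl group between the two oxygens of an enol ester of a 1,3-dicarbonyl compound.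

From the structures alone, one would expect C4 to pass between the two oxygens in one motion. The forecaster reasoned that the furoyl group would spread the charge building up there and ease the shift. The forecaster argued that distorting a conjugated ester would still be required, with only a ketone lone pair as nucleophile. It concluded that a neutral acyl shift of this kind would be anything but easy. The forecaster judged that reactant and product would be nearly mirror images, with the ethyl and methyl groups trading roles. It reasoned that the ethyl group would marginally prefer the enol ester carbon. It expected a very slightly favoured product and a step close to thermoneutral.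

Now for the numbers, and first the convention: unless something else is named, an energy here is an electronic energy at ωB97M-V/def2-TZVP on geometries from B3LYP-D3(BJ)/def2-SVP in the gas phase, and a barrier is counted from the reactant at its lowest located minimum. On that footing, the calculation finds a barrier of 15.5 kcal/mol in electronic energy above the reactant at its lowest located minimum at ωB97M-V/def2-TZVP//B3LYP-D3(BJ)/def2-SVP in the gas phase. The blind forecast of 28.0 kcal/mol for the barrier in electronic energy above the reactant at its lowest located minimum at ωB97M-V/def2-TZVP//B3LYP-D3(BJ)/def2-SVP in the gas phase came out 12.5 kcal/mol too high.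

Your second question concerns the starting point. The count can also begin at the minimum at the reactant end of the path, and from there the saddle point stands at a barrier of 16.0 kcal/mol in electronic energy above the minimum at the reactant end of the path at ωB97M-V/def2-TZVP//B3LYP-D3(BJ)/def2-SVP in the gas phase.

Next, keep the structures and change the method: on the geometries optimised at B3LYP-D3(BJ)/def2-SVP, the saddle point's and those of the minima on both sides, the barrier in electronic energy above the reactant at its lowest located minimum in the gas phase comes to 15.3 kcal/mol at B3LYP-D3(BJ)/def2-SVP, 15.4 kcal/mol at B3LYP-D3(BJ)/6-31G(d), 14.6 kcal/mol at PBE0-D3(BJ)/def2-TZVP, 17.0 kcal/mol at ωB97X-D/6-311+G(d,p) and 15.5 kcal/mol at ωB97M-V/def2-TZVP. Take the comparisons one at a time. Going from B3LYP-D3(BJ)/def2-SVP to B3LYP-D3(BJ)/6-31G(d)//B3LYP-D3(BJ)/def2-SVP, in electronic energy in the gas phase, moves the barrier, counted from the reactant at its lowest located minimum, by 0.1 kcal/mol, which counts as about the same. Next, going from B3LYP-D3(BJ)/def2-SVP to PBE0-D3(BJ)/def2-TZVP//B3LYP-D3(BJ)/def2-SVP, in electronic energy in the gas phase, moves the barrier, counted from the reactant at its lowest located minimum, by 0.8 kcal/mol, which counts as about the same. Finally, going from B3LYP-D3(BJ)/def2-SVP to ωB97X-D/6-311+G(d,p)//B3LYP-D3(BJ)/def2-SVP, in electronic energy in the gas phase, raises the barrier, counted from the reactant at its lowest located minimum, by 1.7 kcal/mol.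

That leaves the place where the step leads. The step closes with a reaction energy in electronic energy between the minima at the two ends of the path at ωB97M-V/def2-TZVP//B3LYP-D3(BJ)/def2-SVP in the gas phase that comes to 0.4 kcal/mol. The calculation also holds a reaction energy in electronic energy between the minima at the two ends of the path at B3LYP-D3(BJ)/def2-SVP in the gas phase that comes to 0.5 kcal/mol. A further count gives a reaction energy in electronic energy between the separate, relaxed molecules of the two sides at ωB97M-V/def2-TZVP//B3LYP-D3(BJ)/def2-SVP in the gas phase that comes to -0.1 kcal/mol. The blind forecast of -0.5 kcal/mol for the reaction energy in electronic energy between the separate, relaxed molecules of the two sides at ωB97M-V/def2-TZVP//B3LYP-D3(BJ)/def2-SVP in the gas phase came out 0.4 kcal/mol too low, which counts as a hit.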